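Which of the two new ring bonds has come further when this pair reaches its transition state? The drawing to start from is `CC(=O)[CH:9]=[N+:2]=[N-:3].FC(F)(F)[C:4]#[N:6]>>CC(=O)[C@H:9]1[N:2]=[N:3][N:6]=[C:4]1C(F)(F)F`. The step drawn here, read from left to right, is a 1,3-dipolar cycloaddition of a diazo compound to a nitrile. Here partner A is `CC(=O)[CH:9]=[N+:2]=[N-:3]`, which bears N2, N3 and C9, and partner B is `[N:6]#[C:4]C(F)(F)F`, which bears C4 and N6. In partner A the chain runs C9, N2, N3; in partner B it runs C4, N6. C9 carries a carbonyl group and a hydrogen, and C4 carries the trifluoromethyl group. Two bonds form, C9-C4 and N3-N6, and they close a five-membered ring. C9-N2 drops to a single bond, and C4-N6 drops from a triple to a double bond. Do the two new bonds grow at one pace, and which partner hands over electrons?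

Bond orders are Wiberg bond orders in the IAO basis and charges are IAO charges, at B3LYP-D3(BJ)/def2-SVP. The saddle point has 1.96 Å for C9-C4 and 2.30 Å for N3-N6 at the transition state. The finished ring has a C9-C4 distance of 1.49 Å at the product end of the path and an N3-N6 distance of 1.46 Å. How far has each bond come? C9-C4 is further along than N3-N6 at the transition state. Counted as progress, C9-C4 stands at 46% of its change in bond order at the transition state, and N3-N6 stands at 27% of its change in bond order. The bonds already present change on the way too, and the saddle point catches them with a bond order of 1.17 for C9-N2, a bond order of 2.46 for C4-N6 and a bond order of 2.39 for N2-N3. Where does that put this point between the two ends? The two forming bonds have made 36% of their change in bond order on average, and the transition state is early. Over the whole path, along the path the bonds change in one stage.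

Now the electrons. Which orbital pairing lies closer for them to cross? In the calculation, the gap from the HOMO of partner A to the LUMO of partner B at B3LYP-D3(BJ)/def2-SVP, 6.0 eV, is smaller than the gap from the HOMO of partner B to the LUMO of partner A at B3LYP-D3(BJ)/def2-SVP, 8.5 eV. At the saddle point, partner A has given up 0.24 e of charge at the transition state, and partner B has taken up 0.24 e of charge at the transition state.

How high is the climb? What follows is electronic energy at ωB97M-V/def2-TZVP on geometries from B3LYP-D3(BJ)/def2-SVP in the gas phase wherever nothing else is named, with each barrier counted from the separated molecules. The calculation gives a 17.2 kcal/mol barrier in electronic energy above the separated molecules at ωB97M-V/def2-TZVP//B3LYP-D3(BJ)/def2-SVP in the gas phase. What does bending each partner into shape cost? Of the two, the electronic distortion energy of partner B at B3LYP-D3(BJ)/def2-SVP in the gas phase, 13.4 kcal/mol, is smaller than that of partner A, 23.3 kcal/mol. Here the 23.3 kcal/mol of electronic energy to distort partner A, the 13.4 kcal/mol of electronic energy to distort partner B and the electronic interaction energy of -23.1 kcal/mol between them add up to the barrier of 13.6 kcal/mol in electronic energy above the separated molecules at B3LYP-D3(BJ)/def2-SVP in the gas phase. And where does the step end? It closes with a reaction energy in electronic energy between the separate, relaxed molecules of the two sides at ωB97M-V/def2-TZVP//B3LYP-D3(BJ)/def2-SVP in the gas phase that comes to -13.0 kcal/mol.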